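Which molecules stand on each side of the step `CC[CH:2](CC)[CH2:5][S@:9](C)=[O:8]>>CC[C:2](CC)=[CH2:5].C[S:9][OH:8]`, and which bonds are new and which are gone?

As drawn, from left to right, this step is a sulfoxide syn elimination.

C2 carries two ethyl groups, H2 and the methylene carbon C5. C5 is joined to S9, and S9 carries a methyl group and O8 and is drawn as a stereocentre. On the left stands one molecule, the sulfoxide `CC[CH:2](CC)[CH2:5][S@:9](C)=[O:8]`, in which C5 links C2 to S9. On the right stand two molecules. One is the alkene `[CH2:5]=[C:2](CC)CC`, with C5 as its methylene end. The other is the sulfenic acid `C[S:9][OH:8]`, in which O8 bears the former H2. The new bond is H2-O8, as H2 passes from C2 to O8. H2-C2 and C5-S9 are gone, and C2-C5 rises to a double bond. The sulfur-oxygen link is drawn double on the left and single on the right.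

Reaction energies are differences between the separate, relaxed molecules of the two sides; one set of geometries, optimised at B3LYP-D3(BJ)/def2-SVP, serves both levels; the energies are electronic, in the gas phase. This step's reaction energy reads 9.4 kcal/mol at B3LYP-D3(BJ)/def2-SVP and 14.9 kcal/mol at B3LYP-D3(BJ)/def2-TZVP, a shift of +5.5 kcal/mol. In this class, with 121 steps counted, the median shift is +4.7 kcal/mol and eight of ten fall between +2.9 kcal/mol and +6.1 kcal/mol; this step is among those counted and lies inside that span. For a further step in this class, the reaction energy at B3LYP-D3(BJ)/def2-TZVP is estimated as the one at B3LYP-D3(BJ)/def2-SVP plus 4.7 kcal/mol, give or take 1.8 kcal/mol, as far as that span reaches from the median; the margin tells how well the one level can stand in for the other in this class, not how accurate either is. This step by the rule: 9.4 kcal/mol plus 4.7 kcal/mol comes to 14.1 kcal/mol; the calculation at B3LYP-D3(BJ)/def2-TZVP has 14.9 kcal/mol; the difference, 0.8 kcal/mol, is inside the margin; taken over unchanged, the value at B3LYP-D3(BJ)/def2-SVP would lie 5.5 kcal/mol from the one at B3LYP-D3(BJ)/def2-TZVP.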